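The forecaster could see two drawn structures, the list of bonds that change, and the name of the method. It could see no geometry, no energy and no frequency. The reactant is the cage amine `CN1[C@H]2[C@H]3C[C@@H]1[C@H]32`, and the product is `C[NH+]1[C@@H]2C[C@H]3[C-]2[C@H]31`, drawn with a positive formal charge on nitrogen and a negative one on carbon. The whole change with its labels is `C[N:2]1[C@H]2[C@H]3C[C@@H]1[C@H:5]32>>C[NH+:2]1[C@H]2[C@H]3C[C@@H]1[C-:5]32`.

What has to happen? One hydrogen, H5, moves within one molecule. C5-H5 breaks and N2-H5 forms. No second molecule takes part. The product carries both formal charges in the same cage.

How did the forecaster picture the passage of the hydrogen? The forecaster pictured H5 passing between two atoms held close together in the cage. It reasoned that the angles at the hydrogen would be acute and that the overlap of the breaking and forming bonds would be poor. A shift of this kind without help from an acid or a base should therefore be costly, in the forecaster's view.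

How high did it expect the barrier to be? The forecaster reasoned that separating charge in a medium that solvates nothing would cost much energy. It thought that the three-membered ring at C5 would help that carbon to hold a lone pair, and that the closeness of the two charges would soften the cost as well. The forecaster expected the barrier to lie somewhat above the energy of the product, since the cramped geometry would have to be paid for on top.

Where on the path did it expect the transition state? The forecaster argued that so costly a step should have a transition state that looks like the product. It expected the bond from carbon to hydrogen to be considerably stretched, and it expected the bond from nitrogen to hydrogen to be close to complete.

What does the calculated geometry look like? At the saddle point the reacting atoms form a ring of four atoms. The starting bond is C5-H5 measuring 1.09 Å at the reactant end of the path, and the finished one is N2-H5 measuring 1.03 Å at the product end of the path. Between these ends the calculation gives lengths of 1.34 Å for N2-H5 and 1.52 Å for C5-H5 at the transition state. The saddle point has a single imaginary frequency of 1821i cm-1. In that motion, of the stretching of the two forming and breaking bonds in the imaginary mode, N2-H5 makes up 49%.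

How far have the bonds changed there? A word on terms: by bond order is meant the Wiberg bond order in the IAO basis, by charge the IAO charge, at B3LYP-D3(BJ)/def2-SVP. The calculation gives N2-H5 with a bond order of 0.43 at the transition state and C5-H5 with a bond order of 0.40. On the whole, the two forming and breaking bonds have made 54% of their change in bond order on average. The calculation also gives a synchronicity of 0.91 at the transition state, and along the path the bonds change in one stage.

Where does the charge go? At the start the calculation gives a charge of -0.15 e on C5 at the reactant end of the path and a charge of -0.25 e on N2. At the saddle point it gives a charge of -0.42 e on C5 at the transition state and a charge of -0.16 e on N2.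

How high is the climb? For the energies, the level is M06-2X/def2-TZVP//B3LYP-D3(BJ)/def2-SVP in the gas phase and the energies are given in electronic energy, unless something else is named; a barrier is counted from the minimum at the reactant end of the path. The calculation gives a barrier of 92.4 kcal/mol in electronic energy above the minimum at the reactant end of the path at M06-2X/def2-TZVP//B3LYP-D3(BJ)/def2-SVP in the gas phase. For the product it gives a reaction energy of 55.1 kcal/mol in electronic energy between the minima at the two ends of the path at M06-2X/def2-TZVP//B3LYP-D3(BJ)/def2-SVP in the gas phase. With other functionals, on this one geometry the barrier in electronic energy above the minimum at the reactant end of the path in the gas phase comes to 93.9 kcal/mol at B3LYP-D3(BJ)/def2-SVP, 92.9 kcal/mol at ωB97M-V/def2-TZVP and 92.4 kcal/mol at M06-2X/def2-TZVP.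

What became of the guesses? On the forming bond, the blind forecast of 1.25 Å for N2-H5 at the transition state came out 0.09 Å too short, which counts as a hit. On the breaking bond, the forecast of 1.45 Å for C5-H5 came out 0.07 Å too short, which counts as a hit. On the place of the saddle point along the path, the blind forecast that the transition state would be late does not hold: this is a central transition state. On the energy, the blind forecast of 62.0 kcal/mol for the barrier in electronic energy above the minimum at the reactant end of the path at M06-2X/def2-TZVP//B3LYP-D3(BJ)/def2-SVP in the gas phase came out 30.4 kcal/mol too low.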